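Notes on one swapped group on a six-membered lactone ring, with acetylene as the partner. The phenyl case as drawn: `O=c1o[cH:3][c:5](-c2ccccc2)[cH:4][cH:2]1.[CH:8]#[CH:6]>>O=C1O[C@H:3]2[C:5](c3ccccc3)=[CH:4][C@@H:2]1[CH:8]=[CH:6]2`. The trimethylsilyl case starts from `C[Si](C)(C)[c:5]1[cH:4][cH:2]c(=O)o[cH:3]1` and the same acetylene, `[CH:8]#[CH:6]`, and ends at `C[Si](C)(C)[C:5]1=[CH:4][C@H:2]2[CH:8]=[CH:6][C@@H:3]1OC2=O`. Two bonds form, C2-C8 and C3-C6. C3 carries the ring oxygen, and C2 sits next to the carbonyl carbon. The group that changes stands on C5. No new bond forms at C5, but C5 is joined directly to C3, so the group sits next to a reacting atom. C5 is also joined to C4, and C4 to C2, which puts C2 two bonds away from C5. Everything else in the two pairs is identical.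

The forecaster pictured the phenyl group in conjugation with the pyrone ring in the reactant. The forecaster reasoned that part of this conjugation would be lost as C3 bonds to C6. It reasoned that the reactant would be stabilized a bit more than the transition state. The forecaster thought the trimethylsilyl group would raise the occupied orbitals of the diene, and it reasoned that this group would have no conjugation to lose. The forecaster expected the trimethylsilyl member to have the lower barrier, and it guessed a figure for the gap.

The convention for everything that comes now: barriers are counted from the separated molecules; unless something else is named they are given in electronic energy, in the gas phase, at ωB97M-V/def2-TZVP//B3LYP-D3(BJ)/def2-SVP. The blind forecast that the trimethylsilyl member would have the lower barrier does not hold: the barrier in electronic energy above the separated molecules at ωB97M-V/def2-TZVP//B3LYP-D3(BJ)/def2-SVP in the gas phase for the trimethylsilyl member, 22.8 kcal/mol, is higher than that for the phenyl member, 21.4 kcal/mol. Size of the gap: the blind forecast of 1.5 kcal/mol for the gap by which the trimethylsilyl member would lie below the other, both barriers taken in electronic energy above the separated molecules at ωB97M-V/def2-TZVP//B3LYP-D3(BJ)/def2-SVP in the gas phase, came out 2.9 kcal/mol too large. In the calculation, the barrier in electronic energy above the separated molecules at ωB97M-V/def2-TZVP//B3LYP-D3(BJ)/def2-SVP in the gas phase of the trimethylsilyl member lies 1.4 kcal/mol above that of the phenyl member.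

Now the two saddle points. C5 is joined to C3, and the bond to ask about next is C3-C6. A note on terms: by bond order is meant the Wiberg bond order in the IAO basis, at B3LYP-D3(BJ)/def2-SVP. Across the pair, the two members are about the same in the C3-C6 distance, the mean share of their change in bond order that the two forming bonds have made and the synchronicity, all at the transition state.

C2-C8 is the next bond to check. Side by side, C2-C8 at the transition state of the trimethylsilyl member, 2.27 Å, is shorter than that bond at the transition state of the phenyl member, 2.31 Å. Inside the phenyl member, C2-C8 at the transition state of the phenyl member, 2.31 Å, is longer than C3-C6, 2.15 Å. Inside the silyl member, C2-C8 at the transition state of the trimethylsilyl member, 2.27 Å, is longer than C3-C6, 2.17 Å. On position along the path, the transition state is early in both members.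

Where does the step end? The phenyl member comes to a reaction energy for the phenyl member of -41.7 kcal/mol in electronic energy between the separate, relaxed molecules of the two sides at ωB97M-V/def2-TZVP//B3LYP-D3(BJ)/def2-SVP in the gas phase. The trimethylsilyl member comes to a reaction energy for the trimethylsilyl member of -40.7 kcal/mol in electronic energy between the separate, relaxed molecules of the two sides at ωB97M-V/def2-TZVP//B3LYP-D3(BJ)/def2-SVP in the gas phase.

One check remains on the barriers: the barrier in electronic energy above the separated molecules at B3LYP-D3(BJ)/def2-SVP in the gas phase for the phenyl member, 17.6 kcal/mol, is lower than that for the trimethylsilyl member, 18.8 kcal/mol.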